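At the reactant end of the path, each bond stands as drawn in the open chain on the left of the reaction: `C[C:8]#[N+:6][N-:4]/[CH:5]=[N:3]/c1ccccc1>>C[c:8]1[n:6][n:4][cH:5][n:3]1-c1ccccc1`. As drawn, from left to right, this step is a ring closure of an N-imidoyl nitrile imine to a 4H-1,2,4-triazole. Read along its backbone, the reactant runs through the atoms C8, N6, N4, C5 and N3, with a methyl group at one end and a phenyl group at the other. C8 carries the methyl group and is triply bonded to N6. N6 bears a formal positive charge and its neighbour N4 a formal negative charge, so the reactant is neutral overall while two of its backbone atoms are charged as drawn. N4 is singly bonded to C5. C5 carries one hydrogen and is doubly bonded to N3. N3 carries the phenyl group. Neither N6 nor N4 bears a substituent. C8 and N3, the two atoms about to be joined, stand at the two ends of the backbone and have no bond between them in the reactant.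

The step joins those two ends. C8-N3 forms, and it is the one new bond of the step; no atom leaves and no bond breaks. The backbone closes on itself, with the methyl group and the phenyl group staying on their atoms. The other bonds of the backbone are redrawn in the same step. C8-N6 goes from the triple bond of the reactant to a double bond in the product as drawn. N4-C5 rises to a double bond. C5-N3 drops to a single bond.

The product `C[c:8]1[n:6][n:4][cH:5][n:3]1-c1ccccc1` holds a five-membered ring of two carbon atoms and three nitrogen atoms, and it bears no formal charges. In it, C8 bears the methyl group and is bonded to both N3 and N6. N3 bears the phenyl group and is bonded to both C8 and C5. C5 keeps its hydrogen and stands between N3 and N4. N6 and N4 remain neighbours and remain free of substituents. How much of C8-N3 is made at the saddle point that lies between these two structures?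

A bond's progress is the share made of its change in Wiberg bond order from end to end of the path; the energies, electronic, in the gas phase, at B3LYP-D3(BJ)/def2-SVP, count from the minimum at the reactant end of the path. This step's barrier is 6.0 kcal/mol and its reaction energy -49.5 kcal/mol. At the saddle point C8-N3 measures 2.46 Å (bond order 0.18). The forming bond has come 11% of its way at the saddle point; the 39 steps of its class computed alike show a median of 11%, eight of ten between 10% and 12%: this step lies at that median. Cut in two at their median reaction energy, -50.8 kcal/mol, these steps stand so: the more downhill half has its saddle points at a median of 11%, the other half at 11%: within a point of each other: in this class the two halves do not part; this step is of the less downhill half. Three classes, computed alike and ordered by their median reaction energies, each with that median and, behind it, the median of how far the bonds have come at its saddle points: this step's class, 39 steps: -50.8 kcal/mol, 11%; a gas-phase four-centre addition of a single alcohol molecule across the carbonyl group of a ketene, 30 steps: -10.6 kcal/mol, 49%; a 1,3-dipolar cycloaddition of a nitrone to a carbonyl group, 35 steps: -6.6 kcal/mol, 47%. In this step's class the bonds have come within one point of the class's median in eight of ten or more of the steps: so much to allow for on a next step of the class. On the same geometries the more reliable ωB97M-V/def2-TZVP gives this step a reaction energy of -57.3 kcal/mol. At ωB97M-V/def2-TZVP the median reaction energy for this step's class would be about -59 kcal/mol in place of -50.8 kcal/mol.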